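Study notes, straight from the drawing. The nitrone `CC(=O)/[CH:3]=[N+:4](/C)[O-:6]` has an acetyl group and one hydrogen on C3 and a methyl group on N4, and O6 is bonded to N4. As drawn, N4 carries the formal plus charge and O6 the formal minus charge. The alkene `COC(=O)[CH:7]=[CH2:8]` has a methoxycarbonyl group and one hydrogen on C7, while C8 is a plain methylene end with two hydrogens. The product side is `COC(=O)[C@H:7]1[C@@H:3](C(C)=O)[N:4](C)[O:6][CH2:8]1`. The step drawn here, read from left to right, is a 1,3-dipolar cycloaddition of a nitrone to an alkene.

The product is one neutral molecule, and the formal charges of the nitrone have no counterpart in it. Its core is a saturated five-membered ring with oxygen and nitrogen as direct neighbours. Two bonds are new: C3-C7 joins the acetyl-bearing carbon to the ester-bearing carbon, and O6-C8 joins the oxygen to the methylene end. C3-N4 drops to a single bond, and C7-C8 drops to a single bond. In the ring, N4 now has three single bonds, to O6, C3 and its methyl group. C3 and C7 are both stereocentres as drawn, each with one hydrogen, and the acetyl and methoxycarbonyl groups stand on adjacent ring carbons. C8 is now a ring methylene bonded to O6 and C7.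

One set of geometries, optimised at B3LYP-D3(BJ)/def2-SVP, serves both levels; a reaction energy is the difference between the separate, relaxed molecules of the two sides; the energies are electronic, in the gas phase. From B3LYP-D3(BJ)/def2-SVP to B3LYP-D3(BJ)/def2-TZVP this step's reaction energy goes from -25.8 kcal/mol to -17.9 kcal/mol, a shift of +7.9 kcal/mol. Over 482 counted steps of this class, the same change of level shifts the reaction energy by +7.3 kcal/mol in the median, by +6.2 kcal/mol to +8.4 kcal/mol in eight of ten; this step is among those counted and lies inside that span. With a further step of this class in hand, the class's rule gives that step's reaction energy at B3LYP-D3(BJ)/def2-TZVP as the one at B3LYP-D3(BJ)/def2-SVP plus 7.3 kcal/mol, with a margin of 1.1 kcal/mol, as far as that span reaches from the median; the margin is on the shift between the two levels alone, not on how accurate either level is. This step by the rule: -25.8 kcal/mol plus 7.3 kcal/mol comes to -18.5 kcal/mol, where B3LYP-D3(BJ)/def2-TZVP gives -17.9 kcal/mol; the two values lie 0.6 kcal/mol apart, inside the margin. On the same geometries the more reliable ωB97M-V/def2-TZVP gives this step a reaction energy of -30.8 kcal/mol.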